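How does the dipole `CC(=O)/[CH:4]=[N+:8](/C)[O-:3]` add to the imine `COC[N:5]=[CH2:1]`, and how high is the barrier on each path?

Two new bonds have to be made, and the drawing allows two pairings: either C4-C1 and O3-N5 form, as in `CC(=O)/[CH:4]=[N+:8](/C)[O-:3].COC[N:5]=[CH2:1]>>COC[N:5]1[O:3][N:8](C)[C@@H:4](C(C)=O)[CH2:1]1`, or C4-N5 and O3-C1 form, as in `CC(=O)/[CH:4]=[N+:8](/C)[O-:3].COC[N:5]=[CH2:1]>>COC[N:5]1[C@@H:4](C(C)=O)[N:8](C)[O:3][CH2:1]1`. Nothing in the drawing breaks outright: C4-N8 and C1-N5 each drop to a single bond. Look at who brings what. The dipole brings C4, N8 and O3, with N8 as its middle atom carrying the positive formal charge and O3 the negative one. The imine brings C1 and N5. The first pairing gives `COC[N:5]1[CH2:1][C@H:4](C(C)=O)[N:8](C)[O:3]1` and `COC[N:5]1[CH2:1][C@@H:4](C(C)=O)[N:8](C)[O:3]1`, where O3 is bonded to N5 in the ring. The second gives `COC[N:5]1[CH2:1][O:3][N:8](C)[C@@H:4]1C(C)=O` and `COC[N:5]1[CH2:1][O:3][N:8](C)[C@H:4]1C(C)=O`, where C1 stands between O3 and N5. The two products in each pair are drawn with opposite configuration at C4; they are mirror images, and each path of that pairing gives both.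

Named by the atom of the dipole that C1 bonds to, and by exo or endo, the four routes are the exo carbon to dipole carbon path, the endo carbon to dipole oxygen path, the exo carbon to dipole oxygen path and the endo carbon to dipole carbon path. For the exo carbon to dipole carbon path and for the endo carbon to dipole carbon path alike: this way round is one of two ways in which these two partners could add; calculation alone does not settle which way such partners take in an experiment. On an exo path the methoxymethyl group on N5 points away from N8, and on an endo path it points to the side of N8. All four transition states have the reacting atoms in a ring of five atoms, and all four are s-trans at the carbonyl group on C4.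

Three things are open. How far have the new bonds come at each transition state? How high is each barrier? What goes with the barrier among the four?

Start with the transition states. For these, the charges are IAO charges and the bond orders are of Wiberg's kind, in the IAO basis, at B3LYP-D3(BJ)/def2-SVP. On average the two forming bonds stand at 48% of their change in bond order at the transition state of the exo carbon to dipole carbon path, and at the transition state of the exo carbon to dipole carbon path, O3-N5 is less advanced than C4-C1. Turning to the pairing of C4 with N5, on average the two forming bonds stand at 45% of their change in bond order at the transition state of the endo carbon to dipole oxygen path, and at the transition state of the endo carbon to dipole oxygen path, C4-N5 and O3-C1 are about equally far along. The exo partner of that path comes next: on average the two forming bonds stand at 45% of their change in bond order at the transition state of the exo carbon to dipole oxygen path. Back on the pairing of C4 with C1, on average the two forming bonds stand at 50% of their change in bond order at the transition state of the endo carbon to dipole carbon path, and at the transition state of the endo carbon to dipole carbon path, O3-N5 is less advanced than C4-C1. As for the position on the path, the transition state is central in all four paths. How evenly do the two new bonds share the work on each route? In rising order of the synchronicity at the transition state: the endo carbon to dipole carbon path, 0.73; the exo carbon to dipole carbon path, 0.79; the exo carbon to dipole oxygen path, 0.89; the endo carbon to dipole oxygen path, 0.99.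

Now the heights, all from one common zero. Barriers are counted from the separated molecules; unless something else is named they are given in electronic energy, in the gas phase, at ωB97M-V/def2-TZVP//B3LYP-D3(BJ)/def2-SVP. The calculation sets the four side by side: in rising order of the barrier in electronic energy above the separated molecules at ωB97M-V/def2-TZVP//B3LYP-D3(BJ)/def2-SVP in the gas phase: the endo carbon to dipole oxygen path, 10.1 kcal/mol; the exo carbon to dipole oxygen path, 13.2 kcal/mol; the exo carbon to dipole carbon path, 20.5 kcal/mol; the endo carbon to dipole carbon path, 22.3 kcal/mol. Across the series that is a range of 12.2 kcal/mol between the lowest and the highest value of the barrier in electronic energy above the separated molecules at ωB97M-V/def2-TZVP//B3LYP-D3(BJ)/def2-SVP in the gas phase in the series. Within the pairing of C4 with N5, the barrier in electronic energy above the separated molecules at ωB97M-V/def2-TZVP//B3LYP-D3(BJ)/def2-SVP in the gas phase of the exo carbon to dipole oxygen path lies 3.1 kcal/mol above that of the endo carbon to dipole oxygen path. The endo carbon to dipole oxygen path is favoured over the exo carbon to dipole oxygen path, of the paths computed.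

Next the charge on O3, the atom that carries the negative formal charge in the dipole. In rising order of the charge on O3 at the transition state: the endo carbon to dipole oxygen path, -0.44 e; the exo carbon to dipole oxygen path, -0.40 e; the endo carbon to dipole carbon path, -0.37 e, and the exo carbon to dipole carbon path, -0.37 e, about the same. Does the charge on O3 go along with the barrier here? Among the four paths, in every pair that differs in both, the lower barrier in electronic energy above the separated molecules at ωB97M-V/def2-TZVP//B3LYP-D3(BJ)/def2-SVP in the gas phase goes with the more negative charge on O3 at the transition state; in one further pair the barrier differs though that charge does not.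

Now the charge on C4. In rising order of the charge on C4 at the transition state: the exo carbon to dipole carbon path, -0.09 e, and the endo carbon to dipole carbon path, -0.07 e, about the same; the exo carbon to dipole oxygen path, -0.03 e, and the endo carbon to dipole oxygen path, -0.01 e, about the same. Does the charge on C4 go along with the barrier here? Among the four paths, in every pair that differs in both, the lower barrier in electronic energy above the separated molecules at ωB97M-V/def2-TZVP//B3LYP-D3(BJ)/def2-SVP in the gas phase goes with the less negative charge on C4 at the transition state; in two further pairs the barrier differs though that charge does not.

Now the two kinds of ring as products. In rising order of the reaction energy in electronic energy between the separate, relaxed molecules of the two sides at ωB97M-V/def2-TZVP//B3LYP-D3(BJ)/def2-SVP in the gas phase: the endo carbon to dipole oxygen path, -27.8 kcal/mol, and the exo carbon to dipole oxygen path, -27.8 kcal/mol, about the same; the endo carbon to dipole carbon path, -2.7 kcal/mol, and the exo carbon to dipole carbon path, -2.7 kcal/mol, about the same. Does the reaction energy go along with the barrier here? Among the four paths, in every pair that differs in both, the lower barrier in electronic energy above the separated molecules at ωB97M-V/def2-TZVP//B3LYP-D3(BJ)/def2-SVP in the gas phase goes with the lower reaction energy between the separate, relaxed molecules of the two sides; in two further pairs the barrier differs though the reaction energy does not.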